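`C[N-:6][N+:4]#[C:8]C1CCC1.N#CC[N:7]=[CH2:9]`

Let us begin with what is on the board. In the first molecule a methyl group sits on N6, the atom with the formal negative charge. N4, next to it, carries the formal positive charge and is triple-bonded to C8, and C8 bears a cyclobutyl ring. In the partner, N7 is double-bonded to C9, a bare methylene end, and N7 also carries a methylene group with a cyano group on it. We draw the step as `C[N-:6][N+:4]#[C:8]C1CCC1.N#CC[N:7]=[CH2:9]>>C[N:6]1[N:4]=[C:8](C2CCC2)[N:7](CC#N)[CH2:9]1`.

The step drawn here, read from left to right, is a 1,3-dipolar cycloaddition of a nitrile imine to an imine.

Two bonds form, C8-N7 and N6-C9, and they close a five-membered ring of three nitrogens and two carbons. In the drawing the triple bond C8-N4 becomes a double bond, and N7-C9 drops to a single bond. The cyclobutyl ring remains on C8, the methyl group on N6 and the cyano-bearing arm on N7.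

How high is the saddle point on the way to this ring? And how many numbers can that one saddle point carry, each of them correct, depending on what we choose to count?

For the numbers, here the level is ωB97M-V/def2-TZVP//B3LYP-D3(BJ)/def2-SVP in the gas phase, energies are told in electronic energy and a barrier is measured from the separated molecules, save where something else is named. On that footing the calculation finds a barrier that comes to 3.8 kcal/mol in electronic energy above the separated molecules at ωB97M-V/def2-TZVP//B3LYP-D3(BJ)/def2-SVP in the gas phase. Bring in the vibrations at their lowest level and we have a barrier that comes to 5.1 kcal/mol in electronic energy with zero-point energy above the separated molecules at ωB97M-V/def2-TZVP//B3LYP-D3(BJ)/def2-SVP in the gas phase. The following entry on the board is a barrier that comes to 4.6 kcal/mol in enthalpy above the separated molecules at ωB97M-V/def2-TZVP//B3LYP-D3(BJ)/def2-SVP in the gas phase. Then we turn to the quantity many of us quote by habit, and there we write a barrier that comes to 18.1 kcal/mol in free energy (harmonic, 1 atm) above the separated molecules at ωB97M-V/def2-TZVP//B3LYP-D3(BJ)/def2-SVP in the gas phase.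

The soft vibrations deserve a word. The treatment of low modes after Grimme gives each vibration an entropy between that of a harmonic oscillator and that of a free rotor, nearer the rotor the softer the vibration, while zero-point energy and enthalpy stay harmonic. With that treatment the board carries a barrier that comes to 18.7 kcal/mol in free energy (low modes after Grimme, 1 atm) above the separated molecules at ωB97M-V/def2-TZVP//B3LYP-D3(BJ)/def2-SVP in the gas phase.

Now we change the standard state. The harmonic entry becomes a barrier that comes to 16.2 kcal/mol in free energy (harmonic, 1 M) above the separated molecules at ωB97M-V/def2-TZVP//B3LYP-D3(BJ)/def2-SVP in the gas phase. Its partner with the treated low modes is a barrier that comes to 16.8 kcal/mol in free energy (low modes after Grimme, 1 M) above the separated molecules at ωB97M-V/def2-TZVP//B3LYP-D3(BJ)/def2-SVP in the gas phase.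

Where does the step lead? The path ends with a reaction energy that comes to -58.3 kcal/mol in electronic energy between the minima at the two ends of the path at ωB97M-V/def2-TZVP//B3LYP-D3(BJ)/def2-SVP in the gas phase. We also note a reaction energy that comes to -53.6 kcal/mol in electronic energy between the minima at the two ends of the path at B3LYP-D3(BJ)/def2-SVP in the gas phase.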